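Study note, forecast first. The forecaster saw the two structures, the bonds that change, the level, the medium and the question asked. It saw no number of the calculation.

The reaction as drawn is `C1C[N+:6]([O-:3])=[CH:1]C1.c1coc([C:2]#[CH:4])c1>>c1coc([C:2]2=[CH:4][O:3][N:6]3CCC[C@@H:1]32)c1`.

As drawn, from left to right, this step is a 1,3-dipolar cycloaddition of a nitrone to an alkyne.

Partner A is `[O-:3][N+:6]1=[CH:1]CCC1`, which bears C1, O3 and N6, and partner B is `[CH:4]#[C:2]c1ccco1`, which bears C2 and C4.

Reading the drawing: partner A is a five-membered ring in which C1 is double-bonded to N6. N6 carries a positive formal charge, and O3 on N6 carries a negative one. In partner B, C4 is the terminal carbon of the alkyne, and C2 bears the furan ring. Two bonds form, C1-C2 and O3-C4, while C1-N6 drops to a single bond and C2-C4 drops to a double bond. The new ring in the product has five atoms: C1, C2, C4, O3 and N6. The old ring stays, fused to the new one along C1-N6.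

The forecaster mistook C1 for partner A's more nucleophilic end, which in a nitrone is the oxygen. It expected the furan ring to stabilize developing charge at C2 through conjugation. The forecaster argued that the oxygen end would lag in forming its bond. It concluded that C1-C2 would be the shorter forming bond at the transition state, and that O3-C4 would stay noticeably longer.

For the barrier, the forecaster thought that an alkyne would be a stiff partner for this addition. It also expected some cost at C1 as this ring carbon pyramidalized. Organizing the two partners into the cyclic arrangement should carry an entropic penalty too. The furan ring should help only a little. The forecaster concluded that the barrier would be nothing especially low.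

For the look of the transition state, the forecaster reasoned that addition to an alkyne would release a lot of energy. It concluded that the transition state would be early, with both forming bonds still long.

Now the calculation. It locates a saddle point with a single imaginary frequency of 384i cm-1. The path runs in one stage.

Energies are given in free energy (harmonic, 1 M) at ωB97M-V/def2-TZVP//B3LYP-D3(BJ)/def2-SVP in the gas phase and a barrier is counted from the complex of the two partners, unless something else is named.

The climb comes out as a barrier of 21.0 kcal/mol in free energy (harmonic, 1 M) above the complex of the two partners at ωB97M-V/def2-TZVP//B3LYP-D3(BJ)/def2-SVP in the gas phase. The blind forecast of 21.0 kcal/mol for the barrier in free energy (harmonic, 1 M) above the complex of the two partners at ωB97M-V/def2-TZVP//B3LYP-D3(BJ)/def2-SVP in the gas phase was exactly right, which counts as a hit.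

For the whole step there is a reaction energy of -36.6 kcal/mol in free energy (harmonic, 1 M) between the minima at the two ends of the path at ωB97M-V/def2-TZVP//B3LYP-D3(BJ)/def2-SVP in the gas phase.

Next, the geometry of the forming ring. The optimised structure has a C1-C2 distance of 2.32 Å at the transition state. The forecast of 2.22 Å for C1-C2 was 0.10 Å too short, which counts as a hit.

The other new bond comes in with an O3-C4 distance of 1.97 Å. The forecast of 2.45 Å for O3-C4 was 0.48 Å too long.

For comparison, the path ends with a C1-C2 distance of 1.51 Å at the product end of the path and an O3-C4 distance of 1.35 Å.

The bond orders are of Wiberg's kind, in the IAO basis and the charges are IAO charges, at B3LYP-D3(BJ)/def2-SVP.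

The new bonds carry a bond order of 0.29 for C1-C2 at the transition state and a bond order of 0.38 for O3-C4. Among the bonds already present stand a bond order of 1.40 for C1-N6, a bond order of 2.37 for C2-C4 and a bond order of 1.21 for O3-N6.

On the orbitals of the separate partners, the gap from the HOMO of partner A to the LUMO of partner B at B3LYP-D3(BJ)/def2-SVP, 4.9 eV, is smaller than the gap from the HOMO of partner B to the LUMO of partner A at B3LYP-D3(BJ)/def2-SVP, 5.8 eV.

How much charge has moved between them? Partner A has given up 0.11 e of charge at the transition state, and partner B has taken up 0.11 e of charge at the transition state.

How far have the new bonds come? C1-C2 has made 29% of its change in bond order at the transition state, and O3-C4 has made 34% of its change in bond order. On average the two forming bonds stand at 31% of their change in bond order.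

The blind forecast that the transition state would be early holds: the saddle point is early.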